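The forecaster thought first of a hydrogen changing carbons inside a small ring. The reactant is `[H]/N=C\OC(=O)O`, and the whole step with its labels is `[H]/N=[CH:1]\[O:5][C:3](=O)O>>O=[CH:3]O.N=[C:1]=[O:5]`. Reading the drawing: C1 carries H1 and the imine nitrogen, and O5 ties C1 to C3, the carbon that also bears a carbonyl oxygen and a hydroxyl group. The products are `O=[CH:3]O` and `N=[C:1]=[O:5]`. Between the two drawings C3-H1 forms, C1-H1 breaks and C3-O5 breaks. C1, H1, C3 and O5 are the four reacting atoms, and at the transition state they make a ring of four.

The forecaster reasoned that C3 should be a willing taker of the migrating hydrogen, given the oxygens around it. It reasoned that O5 and the nitrogen would steady C1 as the hydrogen left it. The forecaster argued that these helps could not make up for the awkward four-atom arrangement, in which the hydrogen would have to bridge two carbons at a sharp angle. It thought the two small products should be stable enough to bring the barrier down somewhat. On the geometry, the forecaster pictured the hydrogen sitting about evenly between its two carbons, and that picture was the source of its value for the new bond to C3. It expected the bond from C3 to O5 to be stretched a good deal, since the forecaster thought that the oxygen would have to let go for C3 to take up the hydrogen properly. With making and breaking both judged to be about equally far along, the forecaster guessed a central transition state.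

Now the calculated geometry. At the saddle point the calculation gives C3-H1 at 1.40 Å and C1-H1 at 1.34 Å and C3-O5 at 1.82 Å at the transition state. On the two bonds to the hydrogen: C3-H1 at the transition state, 1.40 Å, is longer than C1-H1, 1.34 Å.

A word on terms comes next: by bond order is meant the Wiberg bond order in the IAO basis, by charge the IAO charge, at B3LYP-D3(BJ)/def2-SVP on the data set's geometries. For the two bonds to H1 the calculation gives a bond order of 0.36 for C3-H1 at the transition state and a bond order of 0.44 for C1-H1. Around the oxygen it gives a bond order of 0.38 for C3-O5 and a bond order of 1.33 for C1-O5. On how far each bond has come: C3-H1 has made 41% of its change in bond order, C1-H1 has made 51% of its change in bond order, and C3-O5 has made 61% of its change in bond order. On the two bonds at C3: at the transition state, C3-H1 is less advanced than C3-O5. As an overall measure, on average the three forming and breaking bonds stand at 51% of their change in bond order at the transition state, and the calculation gives a synchronicity of 0.90 at the transition state. The charges in the ring come out as 0.07 e on H1 at the transition state and 0.58 e on C3, with 0.41 e on C1 and -0.44 e on O5.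

What does the ring cost in energy? A convention is needed here: unless something else is named, an energy here is an electronic energy at B3LYP-D3/TZVP in the gas phase, and a barrier is counted from the reactant as the data set optimised it on its own. The energies are the RGD1 data set's own, at B3LYP-D3/TZVP; the set assigned the saddle point to this reaction with a trained classifier and reports no path followed from it at a DFT level; bond orders and charges are ours, at B3LYP-D3(BJ)/def2-SVP on the data set's geometries. For the forward step the calculation gives a barrier of 74.6 kcal/mol in electronic energy at B3LYP-D3/TZVP in the gas phase (above the reactant as the data set optimised it on its own). Across the two sides it gives a -0.1 kcal/mol reaction energy in electronic energy at B3LYP-D3/TZVP in the gas phase (between the molecules of the two sides, each as the data set optimised it on its own). For the way back it gives a reverse barrier of 74.7 kcal/mol in electronic energy at B3LYP-D3/TZVP in the gas phase (above the separate products, each as the data set optimised it on its own).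

That leaves the four items to be set against these numbers, one at a time. On the barrier: the blind forecast of 48.0 kcal/mol for the barrier in electronic energy at B3LYP-D3/TZVP in the gas phase (above the reactant as the data set optimised it on its own) was 26.6 kcal/mol too low. On the new bond to hydrogen: the blind forecast of 1.40 Å for C3-H1 at the transition state was exactly right, which counts as a hit. On the breaking bond to oxygen: the forecast of 1.90 Å for C3-O5 was 0.08 Å too long, which counts as a hit. On the position of the saddle point: the blind forecast that the transition state would be central holds: the saddle point is central.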